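In `COC[C:2](=[O:9])[N:8](C)[Si:3](C)(C)C>>COC/[C:2]([O:9][Si:3](C)(C)C)=[N:8]\C`, Si3 bears three methyl groups, N8 bears one methyl group, and C2 bears a methoxymethyl group. Si3-O9 forms and Si3-N8 breaks; N8-C2 rises to a double bond and C2-O9 drops to a single bond.

As drawn, from left to right, this step is a 1,3-shift of a silyl group from nitrogen to oxygen.

What should the step cost? The forecaster reasoned that the step would need no second molecule. It pictured a cyclic transition state with silicon bound at once to N8 and O9. The forecaster judged that silicon would tolerate this arrangement well. It judged the barrier to be that of a tight unimolecular transition state. The forecaster argued that the methoxymethyl group would slightly reduce the lone-pair donation from N8 into the carbonyl. That should lower the barrier a little.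

And which side should lie lower? The forecaster reasoned that the silicon-oxygen bond formed would be stronger than the silicon-nitrogen bond broken. It expected the lost amide stabilization and the weaker carbon-nitrogen double bond to favour the reactant. The forecaster concluded that these effects would nearly cancel, with the product slightly below the reactant.

How high is the climb? Barriers are counted from the reactant at its lowest located minimum; unless something else is named they are given in electronic energy, in the gas phase, at ωB97M-V/def2-TZVP//B3LYP-D3(BJ)/def2-SVP. The calculation arrives at a barrier in electronic energy above the reactant at its lowest located minimum at ωB97M-V/def2-TZVP//B3LYP-D3(BJ)/def2-SVP in the gas phase that comes to 15.9 kcal/mol. On the height of the climb, the blind forecast of 24.0 kcal/mol for the barrier in electronic energy above the reactant at its lowest located minimum at ωB97M-V/def2-TZVP//B3LYP-D3(BJ)/def2-SVP in the gas phase lies 8.1 kcal/mol over the calculated value.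

What does each kind of energy make of this saddle point? Next on the ladder stands a barrier in electronic energy with zero-point energy above the reactant at its lowest located minimum at ωB97M-V/def2-TZVP//B3LYP-D3(BJ)/def2-SVP in the gas phase that comes to 15.2 kcal/mol. Enthalpy then brings a barrier in enthalpy above the reactant at its lowest located minimum at ωB97M-V/def2-TZVP//B3LYP-D3(BJ)/def2-SVP in the gas phase that comes to 14.8 kcal/mol. Going from electronic energy to enthalpy at B3LYP-D3(BJ)/def2-SVP in the gas phase lowers the barrier, counted from the reactant at its lowest located minimum, by 1.1 kcal/mol. Free energy comes next, with a barrier in free energy (harmonic, 1 atm) above the reactant at its lowest located minimum at ωB97M-V/def2-TZVP//B3LYP-D3(BJ)/def2-SVP in the gas phase that comes to 16.0 kcal/mol. A different treatment of the low modes leads to a barrier in free energy (low modes after Grimme, 1 atm) above the reactant at its lowest located minimum at ωB97M-V/def2-TZVP//B3LYP-D3(BJ)/def2-SVP in the gas phase that comes to 15.7 kcal/mol.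

The standard state of a free energy for a dissolved species is the fixed reference concentration at which that species is counted. On the molar reference stand a barrier in free energy (harmonic, 1 M) above the reactant at its lowest located minimum at ωB97M-V/def2-TZVP//B3LYP-D3(BJ)/def2-SVP in the gas phase that comes to 16.0 kcal/mol and a barrier in free energy (low modes after Grimme, 1 M) above the reactant at its lowest located minimum at ωB97M-V/def2-TZVP//B3LYP-D3(BJ)/def2-SVP in the gas phase that comes to 15.7 kcal/mol.

Where does the step lead? The path closes with a 2.4 kcal/mol reaction energy in electronic energy between the minima at the two ends of the path at ωB97M-V/def2-TZVP//B3LYP-D3(BJ)/def2-SVP in the gas phase. The calculation also has a 4.3 kcal/mol reaction energy in electronic energy between the minima at the two ends of the path at B3LYP-D3(BJ)/def2-SVP in the gas phase. It also holds a 2.4 kcal/mol reaction energy in electronic energy between the separate, relaxed molecules of the two sides at ωB97M-V/def2-TZVP//B3LYP-D3(BJ)/def2-SVP in the gas phase. The blind forecast of -1.0 kcal/mol for the reaction energy in electronic energy between the separate, relaxed molecules of the two sides at ωB97M-V/def2-TZVP//B3LYP-D3(BJ)/def2-SVP in the gas phase lies 3.4 kcal/mol under the calculated value.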